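Which bonds change in this bicyclic compound with its two cyano groups, and how high is the barrier?

Start with the drawing, where the labels mark the reacting atoms: `CCC[C:5]1=[CH:3][C@H:10]2[CH2:9][CH2:11][C@@H:2]1[C:1](C#N)=[C:6]2C#N>>CCC[c:5]1[cH:3][cH:10][c:6](C#N)[c:1](C#N)[cH:2]1.[CH2:9]=[CH2:11]`.

As drawn, from left to right, this step is a retro-Diels-Alder loss of an alkene from a bicyclooctadiene to an arene.

Now read the groups off the reactant. C2 and C10 are its two bridgeheads, each bearing one hydrogen, and three bridges of two carbons join them. One bridge is made of C5 and C3, linked by a double bond: C5 bears the propyl group and is bonded to C2, while C3 bears a hydrogen and is bonded to C10. Another is made of C1 and C6, also linked by a double bond. Each of these two carbons bears a cyano group, with C1 bonded to C2 and C6 bonded to C10. The remaining bridge is saturated: C9 and C11 are methylene carbons, with C9 bonded to C10 and C11 bonded to C2. The bridgehead C2 therefore has the propyl-bearing carbon and a cyano-bearing carbon as neighbours, and the bridgehead C10 has a cyano-bearing carbon and the hydrogen-bearing C3.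

Two bonds break: C10-C9 and C2-C11. C11-C9 rises to a double bond, and the saturated bridge leaves as ethylene, `C=C`. No hydrogen changes its carbon, and the propyl and cyano groups stay on the carbons that bear them in the reactant. C10-C3, C10-C6, C5-C2 and C2-C1, all drawn single in the reactant, gain double-bond character. C3-C5 and C1-C6, drawn double in the reactant, drop to bonds of the new ring. That new ring is the benzene ring of `CCC[c:5]1[cH:3][cH:10][c:6](C#N)[c:1](C#N)[cH:2]1`, and C2 and C10 now each bear a hydrogen as ring carbons with no bond to a methylene carbon.

In this class one molecule passes through the saddle point; level, geometries and harmonic frequencies: B3LYP-D3(BJ)/def2-SVP; an ideal gas, 298.15 K, 1 atm; barriers count from the reactant at its lowest located minimum.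

A Gibbs free energy of activation adds to the electronic barrier the changes in zero-point energy, thermal enthalpy and, times minus the temperature, entropy.

The barrier goes from 31.4 kcal/mol in electronic energy to 28.1 kcal/mol in free energy: by -3.3 kcal/mol.

One molecule keeps its translation and nearly all its rotation: the entropy term alone comes to -0.7 kcal/mol.

113 reactions counted for the class: a median correction of -3.0 kcal/mol, four in five between -3.4 kcal/mol and -2.7 kcal/mol; here it lies inside that range.

What to try on a further reaction of the class: take off 3.0 kcal/mol, allow a margin of 0.4 kcal/mol; at least four cases in five stayed inside that.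

Here: 28.4 kcal/mol with the median correction, 28.1 kcal/mol by the calculation: 0.3 kcal/mol apart, inside the margin.

How often such an estimate holds was counted on some computed cases of the class; for further cases it may hold less often.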